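`[CH3:4][OH:8].CCOC(=O)C(C)(C)[CH:3]=[O:9]`

H4-C3 and H8-O9 form, and H4-C4 and O8-H8 break, in the reaction `[CH3:4][OH:8].CCOC(=O)C(C)(C)[CH:3]=[O:9]>>[CH2:4]=[O:8].CCOC(=O)C(C)(C)[CH2:3][OH:9]`. The step drawn here, read from left to right, is an uncatalysed transfer of two hydrogens from an alcohol to a carbonyl group. The alcohol is methanol, `[CH3:4][OH:8]`: its carbon C4 bears three hydrogens, H4 among them, and its oxygen O8 bears H8. The carbonyl compound, `CCOC(=O)C(C)(C)[CH:3]=[O:9]`, is an aldehyde. Its carbon C3 bears one hydrogen and a double bond to O9, and the neighbouring carbon carries two methyl groups and an ethyl ester group. H4 passes from C4 to C3, and H8 passes from O8 to O9. C4-O8 rises to a double bond, and C3-O9 drops to a single bond. Methanol becomes formaldehyde, `[CH2:4]=[O:8]`, with two hydrogens left on C4. The aldehyde becomes the alcohol `CCOC(=O)C(C)(C)[CH2:3][OH:9]`, in which C3 bears the former H4 and a second hydrogen and O9 bears the former H8. Barriers are told in electronic energy, at B3LYP-D3(BJ)/def2-SVP; every barrier is taken from the separated molecules; the structures are the gas-phase ones throughout, and a solvent model is laid on them in single-point calculations. In the gas phase this step's barrier is 19.6 kcal/mol; in a conductor-like polarizable continuum model of toluene it is 21.2 kcal/mol: the change of medium shifts the barrier by +1.6 kcal/mol. Across the 249 steps counted in this class, the barrier shifts by a median of +1.4 kcal/mol, in eight of ten steps by +1.0 kcal/mol to +1.7 kcal/mol; this step, itself counted, lies within that span. Where a further step of this class comes in, the barrier in the gas phase plus 1.4 kcal/mol serves as the estimate of the one in the conductor-like model of toluene; the margin on that is 0.4 kcal/mol (so far does the span reach from its median); no error of a continuum model is in that margin, only the spread of the shift. On the present step 19.6 kcal/mol plus 1.4 kcal/mol comes out at 21.0 kcal/mol, and the calculation in the conductor-like model of toluene has 21.2 kcal/mol; the two lie 0.2 kcal/mol apart, inside the margin; with nothing added the gap would be 1.6 kcal/mol. On the same geometries the more reliable ωB97M-V/def2-TZVP gives this step a gas-phase barrier of 28.3 kcal/mol.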